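`[Pd+:2]<-1<-2(<-[P:1](CCC[P:3]1(C)C)(C)C)(<-[CH2:6]=[CH:5]2C(=O)OC)[c:4]1cc(cc(-c2oc(/C=N/N3CC(N(C3=O)C)=O)cc2)c1)Cl`

We begin with the organic partner, methyl acrylate, held side-on on Pd2 through its C5-C6 alkene, while an aryl ring sits on the same metal through C4. Here is the whole step: `[Pd+:2]<-1<-2(<-[P:1](CCC[P:3]1(C)C)(C)C)(<-[CH2:6]=[CH:5]2C(=O)OC)[c:4]1cc(cc(-c2oc(/C=N/N3CC(N(C3=O)C)=O)cc2)c1)Cl>>[Pd+:2]<-12<-3(<-[c:4]4(cc(Cl)cc(-c5ccc(o5)/C=N/N5C(=O)N(C)C(=O)C5)[cH]41)[CH2:6][C@H:5]2C(OC)=O)<-[P:1](CCC[P:3]3(C)C)(C)C`. What happens here is an insertion of an alkene into a bond between cationic palladium and an aryl carbon. An arrow marks a ligand atom that lends electrons to the metal, and neighbouring carbons with arrows are held side-on as one unit. Behind both geometries and energies stands the neural network potential OrbMol v2.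

Let us read the drawing atom by atom. The ligands on Pd2 at the start include bis(dimethylphosphino)propane. P1 and P3 belong to one chelate ring, and each phosphorus also carries methyl groups. The aryl ring carries a chlorine and a furan ring; the furan carries an imine whose nitrogen is bonded to a hydantoin ring, with a methyl group on the other nitrogen of that ring. None of the atoms in this tail is bonded to Pd2, and we set it aside. C5 carries a methyl ester, and C6 is a methylene carbon. The complex is a cation with one charge, treated without a counterion. In the drawing C4-C6 forms while Pd2-C6 breaks, Pd2-C4 loosens and C5-C6 drops from a double to a single bond. In the end drawing C5 is bonded to Pd2, the ester carbon and C6, and it is now a stereocentre.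

The drawing leaves some things open, and we write them on the board. Where do the carbons stand against the phosphorus atoms? Does the aryl ring leave Pd2 once C6 is bonded to it? How far has the new bond formed at the transition state, and what happens to the old ones? Where does the alkene lie at the start? What does the step cost in energy?

We take the geometry first. At the start C4 stands across Pd2 from P3, at the end C5 from P1, and no rearranged form was computed. The ring that moved stays on Pd2 at the end, side-on through C4 and its neighbour. C4-C6 is 2.60 Å in the reactant form, 2.07 Å at the transition state and 1.52 Å in the product form. C5-C6 stands at 1.42 Å at the transition state, against 1.36 Å in the reactant form and 1.53 Å in the product form. In the reactant form Pd2-C4 is 2.07 Å, at the transition state 2.15 Å. Pd2-C6 passes from 2.36 Å through 2.33 Å at the saddle to 2.79 Å. Pd2-C5 is 2.14 Å in the transition state and 2.09 Å in the product form. Pd2-P3 goes from 2.39 Å through 2.31 Å in the transition state to 2.26 Å. At the saddle point Pd2-P1 comes to 2.32 Å; it is 2.29 Å in the reactant form and 2.38 Å in the product form.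

Now we turn to the energies. OrbMol v2 approximates ωB97M-V/def2-TZVPD; a small network taught at that level on similar steps corrected the electronic energies. At the start the alkene already lies in the plane of the other ligands, and the cost of turning it from an upright form is not counted. Gas-phase electronic energy is meant, counted from the starting form. We read a 5.1 kcal/mol barrier for the step. The barrier rests on a single initial conformer. Counted from the start, the final form is 23.4 kcal/mol lower, and the board gets a barrier of 28.5 kcal/mol for the way back. The other steps of the cycle were not calculated.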